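How high is the barrier when this amide turns about its axis? Begin with the drawing: `c1(F)ccc(C(Nc2sc3c(n2)c(c[cH:1][c:2]3[NH:6][C:5](=[O:4])C)OC)=O)cc1`. The step is a rotation about the carbon-nitrogen bond of an N-aryl amide. The axis is C5-N6: C5 carries O4 and a methyl group, while N6 carries H6 and the ring carbon C2. That ring carbon belongs to a benzene ring fused to a thiazole, with a methoxy group on the benzene ring and a fluorobenzamide arm on the thiazole. OrbMol v2 (a neural network potential) supplied both energies and geometries. Here is the forecaster's reasoning.

The forecaster had the drawing, the kind of step and a note on the starting form, and no number. It read C5-N6 as the partial double bond of an acetyl anilide, and it took the start as the usual trans secondary amide, with C2 on the oxygen side and H6 pointing away from O4, and the end as the less favoured cis form, with the aryl group against the acetyl methyl. It judged that the cost lay mainly in breaking the overlap between the nitrogen lone pair and the carbonyl, and that the aromatic ring, by sharing that lone pair, weakened the amide in the start and took something off the barrier of a simple alkyl amide. Features of the start pushed the other way, it reasoned, for H6 likely pointed toward the thiazole sulfur and O4 could touch the hydrogen on C1, and twisting lost or weakened both contacts. It counted the electron-rich methoxy ring as a minor influence. At the saddle it pictured the nitrogen going pyramidal and the aryl group leaving the amide plane, while C5-N6 stretched toward an ordinary single bond. On those grounds it committed to a figure for the barrier.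

Now the calculation. Gas-phase electronic energy is meant, measured from the first minimum, where nothing else is named. The turn costs a 16.1 kcal/mol barrier in electronic energy. The path began from a single starting conformer. Alongside it stands a free energy barrier of 15.9 kcal/mol at 298 K and one atmosphere (low modes treated after Grimme). The end minus the start comes to 0.2 kcal/mol in electronic energy, and the two count as level. In free energy at 298 K the end lies at 0.4 kcal/mol against the start.

Next, follow the atoms on N6. C2 and H6 trade places: C2 is on the side of O4 before the turn, H6 after the turn. The torsion O4-C5-N6-H6 is about 180° before the turn, 70° in the transition structure and about -5° after the turn. The dihedral angle O4-C5-N6-C2 is about 0° before the turn, -60° at the transition state and about -175° after the turn. At the transition state both groups on N6 lean toward O4, one on each face of the carbonyl plane.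

Now read the bonds and the nitrogen. C5-N6 passes from 1.37 Å through 1.45 Å in the transition structure to 1.37 Å. C5-O4 measures 1.20 Å in the transition structure, against 1.21 Å before the turn and 1.21 Å after the turn. The angle sum at N6 moves from 360° through about 340° at the saddle point to 359°.

Then look at the aromatic ring. The tilt about C2-N6, counted from flat, is about 10° before the turn, about 15° at the transition state and about 90° after the turn. A turn about C2-N6 comes with the motion. Only one of the two paths over the top was computed.

Keep the origin of these figures in view. OrbMol v2 imitates ωB97M-V/def2-TZVPD.

Finally, return to the forecast. The guess for the axis at the transition state, 1.44 Å, proved 0.01 Å too short. On the barrier in electronic energy the forecaster gave 18.0 kcal/mol, which is 1.9 kcal/mol too high.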